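You have the step in front of you, `C1CC1[C:5]#[N+:2][O-:8].[CH2:3]=[S:1]>>C1CC1[C:5]1=[N:2][O:8][CH2:3][S:1]1`, and the bonds to make are C5-S1 and O8-C3. No bond is drawn as breaking: S1-C3 drops to a single bond, and C5-N2, drawn triple on the left, is drawn double on the right. On the left N2 carries a formal plus and O8 a formal minus; on the right both are neutral. The step drawn here, read from left to right, is a 1,3-dipolar cycloaddition of a nitrile oxide to a thiocarbonyl group. To fix the names, partner A is `[O-:8][N+:2]#[C:5]C1CC1`, which bears N2, C5 and O8, and partner B is `[CH2:3]=[S:1]`, which bears S1 and C3. What sits on the reacting atoms? C5 carries a three-membered carbon ring, and C3 carries two hydrogens. The new ring in the product holds five atoms: C5, N2, O8, C3 and S1.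

So what is open? Do the two new bonds grow in one go, or does one run ahead of the other? And how high is the way there?

Go to the saddle point. The optimised structure has C5-S1 at 2.51 Å and O8-C3 at 2.21 Å at the transition state. The product has a C5-S1 distance of 1.79 Å at the product end of the path and an O8-C3 distance of 1.41 Å. How far has each bond come? Here by bond order is meant the Wiberg bond order in the IAO basis, by charge the IAO charge, at B3LYP-D3(BJ)/def2-SVP. C5-S1 stands at 23% of its change in bond order at the transition state, and O8-C3 stands at 25% of its change in bond order. And the bonds already there? The saddle point has a bond order of 2.17 for C5-N2, a bond order of 1.68 for S1-C3 and a bond order of 1.38 for O8-N2. What about the course of the path? Along the path the bonds change in one stage, and along the path O8-C3 and C5-S1 change together. Where does the saddle point lie between reactants and product? The saddle point is early. Which partner gives electrons? Partner A has given up 0.10 e of charge at the transition state, and partner B has taken up 0.10 e of charge at the transition state.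

Now you can turn to energies. The setting, unless another is named: electronic energy, ωB97M-V/def2-TZVP//B3LYP-D3(BJ)/def2-SVP, the gas phase, with a barrier measured from the separated molecules. What does it cost to bend each partner into shape? The electronic distortion energy of partner B at B3LYP-D3(BJ)/def2-SVP in the gas phase, 2.0 kcal/mol, is smaller than that of partner A, 11.9 kcal/mol. Against that cost stands an electronic interaction energy of -17.9 kcal/mol between the two distorted partners at the transition state at B3LYP-D3(BJ)/def2-SVP in the gas phase.

How high is the climb, then? The calculation gives a barrier of -0.3 kcal/mol in electronic energy above the separated molecules at ωB97M-V/def2-TZVP//B3LYP-D3(BJ)/def2-SVP in the gas phase. Beside it stands a barrier of 5.6 kcal/mol in electronic energy above the complex of the two partners at ωB97M-V/def2-TZVP//B3LYP-D3(BJ)/def2-SVP in the gas phase. The minus sign means that the saddle point lies below the separated molecules, which first bind to a complex 5.9 kcal/mol below them. And where does the step end? It ends with a reaction energy of -51.2 kcal/mol in electronic energy between the separate, relaxed molecules of the two sides at ωB97M-V/def2-TZVP//B3LYP-D3(BJ)/def2-SVP in the gas phase.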